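On seeing `C1CC1[N+:6](=[CH2:3])[O-:2].c1coc([C:8]#[CH:9])n1>>c1coc([C:8]2=[CH:9][CH2:3][N:6](C3CC3)[O:2]2)n1`, the forecaster reasoned that the carbon C3 would be open to attack. C3 carries two hydrogens and no other group, and the cyclopropyl group stands on N6. As drawn, from left to right, this step is a 1,3-dipolar cycloaddition of a nitrone to an alkyne. Partner A is `[CH2:3]=[N+:6]([O-:2])C1CC1`, which bears O2, C3 and N6, and partner B is `[CH:9]#[C:8]c1ncco1`, which bears C8 and C9. Read from the drawing, the step joins C3 to C9 and O2 to C8, so a five-membered ring closes through O2, N6, C3, C9 and C8. C3-C9 forms and O2-C8 forms. The drawn double bond C3-N6 drops to a single bond, and the drawn triple bond C9-C8 becomes a double bond. Partner B bears an oxazolyl ring on C8 and a hydrogen on C9. In the drawn product that ring stays on C8, next to O2, while N6 keeps its cyclopropyl group and C9 keeps its hydrogen.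

The forecaster thought that partner A should be about as reactive as a dipole of its kind can be. It argued that the oxazolyl ring should draw electron density out of the triple bond and polarize it. It then mistook C9 for the more nucleophilic end, though an acceptor on C8 makes C9 the electrophilic one, and reasoned from this that C9 should attack C3, while C8 should take the oxygen. The forecaster assumed that the oxazolyl ring should also conjugate with the developing double bond and help the transition state. From these features of an open dipole and an activated terminal alkyne, a figure for the barrier in electronic energy was guessed.

For the geometry, the two new bonds were expected to form unevenly. The forecaster reasoned that O2-C8 should trail C3-C9, since the ring on C8 would stand in the way at that end and oxygen should be the weaker bond-former at this stage. A length was guessed for each partial bond, and the one to C9 was expected to be the shorter. The forecaster reasoned that the step should release much energy, since two sigma bonds would form from a pi bond and a dipole. It concluded that the transition state should be early and reactant-like, with long partial bonds and little pyramidalization.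

The optimised transition state has C3-C9 measuring 2.04 Å at the transition state. The forecast of 2.20 Å for C3-C9 is 0.16 Å longer than the calculated value. The oxygen end of the ring has O2-C8 measuring 2.40 Å. The forecast of 2.35 Å for O2-C8 is 0.05 Å shorter than the calculated value and counts as a hit. The finished ring has C3-C9 measuring 1.51 Å at the product end of the path and O2-C8 measuring 1.36 Å.

The bond orders are of Wiberg's kind, in the IAO basis and the charges are IAO charges, at B3LYP-D3(BJ)/def2-SVP. How far have the bonds come at the saddle point? The forming pair shows C3-C9 with a bond order of 0.43 at the transition state and O2-C8 with a bond order of 0.20. The remaining bonds of the ring stand at C3-N6 with a bond order of 1.34, C9-C8 with a bond order of 2.44 and N6-O2 with a bond order of 1.29. C3-C9 has covered 41% of the way to its product bond order, and O2-C8 has covered 18% of the way to its product bond order. The two forming bonds have made 30% of their change in bond order on average. The blind forecast that the transition state would be early holds: the transition state is early.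

What happens to the charge between the partners? Partner A has given up 0.09 e of charge at the transition state, and partner B has taken up 0.09 e of charge at the transition state. The carbon end of partner A carries a charge of -0.27 e on C3 at the reactant end of the path and a charge of -0.19 e on C3 at the transition state. Its oxygen end has a charge of -0.51 e on O2 at the reactant end of the path and a charge of -0.44 e on O2 at the transition state. Partner B shows a charge of -0.19 e on C9 at the reactant end of the path and a charge of -0.19 e on C9 at the transition state. Its other alkyne carbon has a charge of -0.02 e on C8 at the reactant end of the path and a charge of -0.03 e on C8 at the transition state.

Now the energies. Energies are given in electronic energy at ωB97M-V/def2-TZVP//B3LYP-D3(BJ)/def2-SVP in the gas phase and a barrier is counted from the separated molecules, unless something else is named. Partner A takes 11.1 kcal/mol of electronic energy to distort partner A into its transition-state shape at B3LYP-D3(BJ)/def2-SVP in the gas phase. Partner B takes 8.5 kcal/mol of electronic energy to distort partner B into its transition-state shape at B3LYP-D3(BJ)/def2-SVP in the gas phase. Opposite these costs stands an electronic interaction energy of -15.2 kcal/mol between the two distorted partners at the transition state at B3LYP-D3(BJ)/def2-SVP in the gas phase. The step as a whole comes with a -53.5 kcal/mol reaction energy in electronic energy between the separate, relaxed molecules of the two sides at ωB97M-V/def2-TZVP//B3LYP-D3(BJ)/def2-SVP in the gas phase. For the climb itself, one figure is a barrier that comes to 4.5 kcal/mol in electronic energy above the separated molecules at B3LYP-D3(BJ)/def2-SVP in the gas phase. The second figure is a barrier that comes to 11.5 kcal/mol in electronic energy above the separated molecules at ωB97M-V/def2-TZVP//B3LYP-D3(BJ)/def2-SVP in the gas phase. The blind forecast of 11.0 kcal/mol for the barrier in electronic energy above the separated molecules at ωB97M-V/def2-TZVP//B3LYP-D3(BJ)/def2-SVP in the gas phase lies 0.5 kcal/mol under the calculated value and counts as a hit.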